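In `Brc1ccc([C:6]([CH:8]=[C:2]=[O:5])=[O:1])cc1.[CH:3]#[CH:7]>>Brc1ccc(-[c:6]2[cH:8][c:2](=[O:5])[cH:7][cH:3][o:1]2)cc1`, O1 is the oxygen of a carbonyl group on C6, and C6 also carries the bromophenyl ring. Next to C6 stands C8, a carbon with one hydrogen, doubly bonded to C2, and C2 bears O5 as the ketene end of the molecule. The partner is the unsubstituted alkyne, whose C3 and C7 each carry one hydrogen and nothing else. The atoms O1, C6, C8 and C2 form a chain of four, and each end of that chain meets one end of the alkyne. Two bonds form, O1-C3 and C2-C7. The product `[O:5]=[c:2]1[cH:7][cH:3][o:1][c:6](-c2ccc(Br)cc2)[cH:8]1` holds a six-membered ring with one ring oxygen, the bromophenyl ring stays attached to it, and O5 stands outside it as a carbonyl oxygen.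

The step drawn here, read from left to right, is a [4+2] cycloaddition of an alpha-oxoketene with an alkyne to a 4H-pyran-4-one.

How high is the barrier of this step, and what does that word mean for one and the same saddle point? Does each further kind of energy move the number up or down, and by how much?

What follows is electronic energy at ωB97M-V/def2-TZVP on geometries from B3LYP-D3(BJ)/def2-SVP in the gas phase wherever nothing else is named, with each barrier counted from the separated molecules. The calculation places the saddle point at a barrier of 22.6 kcal/mol in electronic energy above the separated molecules at ωB97M-V/def2-TZVP//B3LYP-D3(BJ)/def2-SVP in the gas phase. Vibrations enter with the zero-point energy. Counted this way, the saddle point carries a barrier of 23.8 kcal/mol in electronic energy with zero-point energy above the separated molecules at ωB97M-V/def2-TZVP//B3LYP-D3(BJ)/def2-SVP in the gas phase. Going from electronic energy to electronic energy with zero-point energy at B3LYP-D3(BJ)/def2-SVP in the gas phase raises the barrier, counted from the separated molecules, by 1.2 kcal/mol.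

Enthalpy is the next kind of energy. The same saddle point has a barrier of 22.8 kcal/mol in enthalpy above the separated molecules at ωB97M-V/def2-TZVP//B3LYP-D3(BJ)/def2-SVP in the gas phase. Going from electronic energy to enthalpy at B3LYP-D3(BJ)/def2-SVP in the gas phase moves the barrier, counted from the separated molecules, by 0.2 kcal/mol, which counts as about the same.

The step to free energy comes next, at first with every vibration treated as harmonic. Here the calculation arrives at a barrier of 34.1 kcal/mol in free energy (harmonic, 1 atm) above the separated molecules at ωB97M-V/def2-TZVP//B3LYP-D3(BJ)/def2-SVP in the gas phase. Going from electronic energy to free energy (harmonic, 1 atm) at B3LYP-D3(BJ)/def2-SVP in the gas phase raises the barrier, counted from the separated molecules, by 11.5 kcal/mol.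

The treatment of low modes after Grimme gives each vibration an entropy between that of a harmonic oscillator and that of a free rotor, and the softer the vibration, the closer to the rotor, while zero-point energy and enthalpy stay harmonic. That treatment yields a barrier of 34.3 kcal/mol in free energy (low modes after Grimme, 1 atm) above the separated molecules at ωB97M-V/def2-TZVP//B3LYP-D3(BJ)/def2-SVP in the gas phase.

The last choice is the standard state. In the harmonic treatment, the molar standard state yields a barrier of 32.3 kcal/mol in free energy (harmonic, 1 M) above the separated molecules at ωB97M-V/def2-TZVP//B3LYP-D3(BJ)/def2-SVP in the gas phase. With low modes after Grimme, the same standard state yields a barrier of 32.4 kcal/mol in free energy (low modes after Grimme, 1 M) above the separated molecules at ωB97M-V/def2-TZVP//B3LYP-D3(BJ)/def2-SVP in the gas phase.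

Where does the path end, once both new bonds stand in the ring? The step has a reaction energy in electronic energy between the minima at the two ends of the path at ωB97M-V/def2-TZVP//B3LYP-D3(BJ)/def2-SVP in the gas phase that comes to -53.6 kcal/mol. The same path has a reaction energy in electronic energy between the minima at the two ends of the path at B3LYP-D3(BJ)/def2-SVP in the gas phase that comes to -58.9 kcal/mol.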